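`C[C@@H:6]([O:9][CH:4]=[CH2:8])[C:2]#[C:7]c1ccccc1`

C8-C7 has to be made and O9-C6 has to be broken in `C[C@@H:6]([O:9][CH:4]=[CH2:8])[C:2]#[C:7]c1ccccc1>>C[CH:6]=[C:2]=[C:7](c1ccccc1)[CH2:8][CH:4]=[O:9]`. As drawn, from left to right, this step is a propargyl Claisen-type [3,3]-sigmatropic rearrangement to an allene.

The reactant is a vinyl ether of a secondary propargylic alcohol. C6 is its stereocentre as drawn and bears a hydrogen, a methyl group, the ether oxygen O9 and the alkyne carbon C2. O9 links C6 to the vinyl group, whose inner carbon C4 bears one hydrogen and whose outer carbon C8 is a methylene end. C2 and C7 are the two carbons of the triple bond, and C7 bears the phenyl group. The atoms C8 and C7 stand at the two ends of the chain that runs through C4, O9, C6 and C2, and the new bond joins these two ends while the chain is cut at O9-C6.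

Four other bonds change in the same step. C4-O9 rises to a double bond, and C8-C4 drops to a single bond. C6-C2 rises to a double bond, and C2-C7 drops from a triple bond to a double bond. At the saddle point the reacting atoms form a ring of six atoms.

The product is an aldehyde that also holds an allene. C4 is now the aldehyde carbon, with O9 as its carbonyl oxygen, and C8 is a methylene group between C4 and C7. C2 is the central carbon of the allene, which ends at C7 with the phenyl group and at C6 with a hydrogen and the methyl group.

Electronic energies in the gas phase, barriers from the reactant at its lowest located minimum; both levels on geometries from B3LYP-D3(BJ)/def2-SVP. 35.4 kcal/mol at M06-2X/def2-TZVP, 33.6 kcal/mol at ωB97M-V/def2-TZVP: this step's barrier moves by -1.8 kcal/mol between the two. Among the 112 steps of its class computed alike the median move is -1.2 kcal/mol; between -1.8 kcal/mol and -0.9 kcal/mol lie eight of ten: this step lies at the lower edge of that span. The barrier at M06-2X/def2-TZVP with the class's median added came within 0.6 kcal/mol of the barrier at ωB97M-V/def2-TZVP in eight of ten or more of these steps: allow for as much on a next step of the class. For this step the sum is 34.2 kcal/mol and the barrier at ωB97M-V/def2-TZVP 33.6 kcal/mol: 0.6 kcal/mol apart, within the allowance; taken as it is, the barrier at M06-2X/def2-TZVP misses that at ωB97M-V/def2-TZVP by 1.8 kcal/mol; this step is itself among the 112 steps counted.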